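In `CC(=O)[C:9]#[N+:3][O-:1].C1COC([C:4]#[N:5])O1>>CC(=O)[c:9]1[n:3][o:1][c:4](C2OCCO2)[n:5]1` the two bonds to be made are C9-N5 and O1-C4.

The step drawn here, read from left to right, is a 1,3-dipolar cycloaddition of a nitrile oxide to a nitrile.

What are the two molecules? On one side stands `CC(=O)[C:9]#[N+:3][O-:1]`, a nitrile oxide. Its C9 is triply bonded to N3 and carries an acetyl group; N3 has a positive formal charge and is joined to O1, which has a negative one. The other partner, `C1COC([C:4]#[N:5])O1`, is a nitrile. Its C4 is triply bonded to N5 and is attached to a dioxolane ring, at the ring carbon that stands between the two ring oxygens.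

What has to give way for the new bonds? The drawing marks no bond as broken outright. C9-N3 is triple in the nitrile oxide and double in the product as drawn, and N5-C4 is triple in the nitrile and double in the product as drawn.

What is new in the product? C9-N5 and O1-C4 close a five-membered ring holding C9, N3, O1, C4 and N5, and the formal charges are gone. C9 now bears N5 and the acetyl group, and C4 bears O1 and the dioxolane ring.

Geometries from B3LYP-D3(BJ)/def2-SVP; on them electronic energies in the gas phase, barriers from the separated molecules.

8.0 kcal/mol at B3LYP-D3(BJ)/def2-SVP, 11.5 kcal/mol at ωB97M-V/def2-TZVP: this step's barrier moves by +3.5 kcal/mol between the two.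

Its class, 66 steps computed alike, has a median of +3.8 kcal/mol for that change, with eight of ten from +3.1 kcal/mol to +4.5 kcal/mol: this step lies inside that span.

For a next step computed alike expect the barrier at ωB97M-V/def2-TZVP within 0.7 kcal/mol of its barrier at B3LYP-D3(BJ)/def2-SVP plus the class's median: it held in eight of ten or more of these steps.

With nothing added this step's barriers at B3LYP-D3(BJ)/def2-SVP and at ωB97M-V/def2-TZVP lie 3.5 kcal/mol apart; with the median added the sum reads 11.8 kcal/mol and misses by 0.3 kcal/mol: within the allowance.

This step is itself among the 66 steps counted.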